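`FC(F)(F)[C:4]#[N+:5][O-:2].C1CC[C:1](=[O:3])C1`

Start with the ring of five atoms in which the bonds change, running C4, N5, O2, C1, O3 and back to C4, and put the whole step in front of you: `FC(F)(F)[C:4]#[N+:5][O-:2].C1CC[C:1](=[O:3])C1>>FC(F)(F)[C:4]1=[N:5][O:2][C:1]2(CCCC2)[O:3]1`. The step drawn here, read from left to right, is a 1,3-dipolar cycloaddition of a nitrile oxide to a carbonyl group. Partner A is `[O-:2][N+:5]#[C:4]C(F)(F)F`, which bears O2, C4 and N5, and partner B is `[O:3]=[C:1]1CCCC1`, which bears C1 and O3.

Now read the drawing. What has to happen? Two new bonds form, C4-O3 and O2-C1, and they close that ring. C4-N5 is drawn triple on the left and double on the right, and O3-C1 is drawn double on the left and single on the right. What sits next to the reacting atoms? C4 carries the trifluoromethyl group, and C1 is flanked by two methylene groups of its carbon ring. So you have three questions to take along: how long are the new bonds at the transition state, how far has each come, and what does the journey cost?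

Take the lengths. At the saddle point you find C4-O3 at 1.86 Å and O2-C1 at 2.38 Å at the transition state. And how far has each bond come? A word on the scale: the bond orders are of Wiberg's kind, in the IAO basis and the charges are IAO charges, at B3LYP-D3(BJ)/def2-SVP. C4-O3 has made 35% of its change in bond order at the transition state, and O2-C1 has made 21% of its change in bond order. The two forming bonds have made 28% of their change in bond order on average. Where between the two ends does this point lie? The transition state is early, and the path has a single stage.

How high is the climb, then? Unless something else is named, barriers are counted from the separated molecules and given in enthalpy, in the gas phase, at ωB97M-V/def2-TZVP//B3LYP-D3(BJ)/def2-SVP. For this step you are looking at a 14.5 kcal/mol barrier in enthalpy above the separated molecules at ωB97M-V/def2-TZVP//B3LYP-D3(BJ)/def2-SVP in the gas phase.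

Switch now to electronic energy, and ask what it costs to bend each partner into shape. The 26.0 kcal/mol of electronic energy to distort partner A, the 3.6 kcal/mol of electronic energy to distort partner B and the electronic interaction energy of -17.9 kcal/mol between them add up to the barrier of 11.7 kcal/mol in electronic energy above the separated molecules at B3LYP-D3(BJ)/def2-SVP in the gas phase.

Which partner's HOMO sits nearer the other's LUMO? The gap from the HOMO of partner A to the LUMO of partner B at B3LYP-D3(BJ)/def2-SVP, 7.8 eV, is larger than the gap from the HOMO of partner B to the LUMO of partner A at B3LYP-D3(BJ)/def2-SVP, 5.6 eV.

And where does the step end? The calculation closes it with a reaction energy of -38.7 kcal/mol in enthalpy between the separate, relaxed molecules of the two sides at ωB97M-V/def2-TZVP//B3LYP-D3(BJ)/def2-SVP in the gas phase.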